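One bond to make and one to break in `C/[CH:6]=[CH:9]\[CH2:5][O:8]/[CH:1]=[CH:3]/c1ccc(Cl)cc1>>C[C@H:6]([CH:9]=[CH2:5])[C@H:3](c1ccc(Cl)cc1)[CH:1]=[O:8]`: C3-C6 forms and O8-C5 breaks. I trace the chain that links them. O8 stands between C1 and C5. C1 is doubly bonded to C3, and C3 carries the chlorophenyl group. C5 is joined to C9, and C9 is doubly bonded to C6, which carries the methyl group. So the chain runs C3, C1, O8, C5, C9, C6, and its two ends meet in the new bond. The drawing shows four more changes. C1-O8 rises to a double bond. C5-C9 rises to a double bond. C3-C1 drops to a single bond. C9-C6 drops to a single bond.

The step drawn here, read from left to right, is a Claisen-type [3,3]-sigmatropic rearrangement of an allyl vinyl or allyl aryl ether, sulfide or amine.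

Now I fix the geometry. The saddle point and the minima on both sides were optimised at B3LYP-D3(BJ)/def2-SVP in gas phase, and every other level is a single point on those geometries. At the saddle point the reacting atoms form a ring of six atoms, in a boat shape. Two questions stay open. How high is the barrier at the geometry's own level? How far does that number differ at the other levels?

Unless something else is named, barriers are counted from the reactant at its lowest located minimum and given in electronic energy, in the gas phase, at B3LYP-D3(BJ)/def2-SVP. The calculation gives a barrier of 29.4 kcal/mol above the reactant at its lowest located minimum, in electronic energy at B3LYP-D3(BJ)/def2-SVP in the gas phase. For the whole step I write down a reaction energy that comes to -11.6 kcal/mol between the reactant and the product, each at its lowest located minimum, in electronic energy at B3LYP-D3(BJ)/def2-SVP in the gas phase.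

I begin the other levels with B3LYP/6-31G(d). There I get a barrier of 31.8 kcal/mol above the reactant at its lowest located minimum, in electronic energy at B3LYP/6-31G(d)//B3LYP-D3(BJ)/def2-SVP in the gas phase. The whole step comes out with a reaction energy that comes to -8.4 kcal/mol between the reactant and the product, each at its lowest located minimum, in electronic energy at B3LYP/6-31G(d)//B3LYP-D3(BJ)/def2-SVP in the gas phase. From B3LYP-D3(BJ)/def2-SVP to B3LYP/6-31G(d)//B3LYP-D3(BJ)/def2-SVP the barrier, counted from the reactant at its lowest located minimum, rises by 2.4 kcal/mol; both barriers are in electronic energy in the gas phase.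

Three levels remain, and they share one basis set. I take PBE0-D3(BJ)/def2-TZVP now. I note a barrier of 31.9 kcal/mol above the reactant at its lowest located minimum, in electronic energy at PBE0-D3(BJ)/def2-TZVP//B3LYP-D3(BJ)/def2-SVP in the gas phase. Beside it goes a reaction energy that comes to -12.1 kcal/mol between the reactant and the product, each at its lowest located minimum, in electronic energy at PBE0-D3(BJ)/def2-TZVP//B3LYP-D3(BJ)/def2-SVP in the gas phase. From B3LYP-D3(BJ)/def2-SVP to PBE0-D3(BJ)/def2-TZVP//B3LYP-D3(BJ)/def2-SVP the barrier, counted from the reactant at its lowest located minimum, rises by 2.5 kcal/mol; both barriers are in electronic energy in the gas phase.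

Next is ωB97X-D/def2-TZVP. I write a barrier of 35.9 kcal/mol above the reactant at its lowest located minimum, in electronic energy at ωB97X-D/def2-TZVP//B3LYP-D3(BJ)/def2-SVP in the gas phase. With it stands a reaction energy that comes to -14.2 kcal/mol between the reactant and the product, each at its lowest located minimum, in electronic energy at ωB97X-D/def2-TZVP//B3LYP-D3(BJ)/def2-SVP in the gas phase. From B3LYP-D3(BJ)/def2-SVP to ωB97X-D/def2-TZVP//B3LYP-D3(BJ)/def2-SVP the barrier, counted from the reactant at its lowest located minimum, rises by 6.5 kcal/mol; both barriers are in electronic energy in the gas phase.

That leaves M06-2X/def2-TZVP. I note a barrier of 37.7 kcal/mol above the reactant at its lowest located minimum, in electronic energy at M06-2X/def2-TZVP//B3LYP-D3(BJ)/def2-SVP in the gas phase. The whole step has a reaction energy that comes to -11.4 kcal/mol between the reactant and the product, each at its lowest located minimum, in electronic energy at M06-2X/def2-TZVP//B3LYP-D3(BJ)/def2-SVP in the gas phase. From B3LYP-D3(BJ)/def2-SVP to M06-2X/def2-TZVP//B3LYP-D3(BJ)/def2-SVP the barrier, counted from the reactant at its lowest located minimum, rises by 8.3 kcal/mol; both barriers are in electronic energy in the gas phase.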